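`Fc1cccc(C[CH:8]=[O+:6][BH3-:7])c1`

The question is how high the barrier of the step below stands, and how that number depends on what is counted as the barrier.

In the reactant, C8 carries one hydrogen, a methylene link to a fluorophenyl ring and a double bond to O6. The fluorine stands meta to that link. O6 bears a formal positive charge and is bound to B7, which bears a formal negative charge and three hydrogens, H7 among them. The step as drawn is `Fc1cccc(C[CH:8]=[O+:6][BH3-:7])c1>>Fc1cccc(C[CH2:8][O:6][BH2:7])c1`. As drawn, from left to right, this step is a hydride shift from boron to carbon in the Lewis adduct of a borane and a carbonyl compound. The bond H7-C8 forms, B7-H7 breaks and C8-O6 drops to a single bond in the same step. The product has no formal charges.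

From the structures one would expect C8 to be strongly electrophilic, with the lone pair of O6 tied up in the bond to B7. The forecaster thought that the cyclic saddle point should cost some energy. The forecaster judged that the hydride would start close to C8 and that the driving force would hold the barrier down. The forecaster reasoned that a charge-separated adduct with a weak boron-hydrogen bond should give way to a carbon-hydrogen bond and a strong boron-oxygen bond. It expected this exchange to release energy.

What follows is electronic energy at ωB97M-V/def2-TZVP on geometries from B3LYP-D3(BJ)/def2-SVP in the gas phase wherever nothing else is named, with each barrier counted from the reactant at its lowest located minimum. For the bare saddle point, the calculation finds a barrier in electronic energy above the reactant at its lowest located minimum at ωB97M-V/def2-TZVP//B3LYP-D3(BJ)/def2-SVP in the gas phase that comes to 13.6 kcal/mol. The blind forecast of 11.0 kcal/mol for the barrier in electronic energy above the reactant at its lowest located minimum at ωB97M-V/def2-TZVP//B3LYP-D3(BJ)/def2-SVP in the gas phase came out 2.6 kcal/mol too low.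

Zero-point energy is the vibrational energy that a molecule retains in its lowest vibrational state. With that term included, the step has a barrier in electronic energy with zero-point energy above the reactant at its lowest located minimum at ωB97M-V/def2-TZVP//B3LYP-D3(BJ)/def2-SVP in the gas phase that comes to 12.4 kcal/mol. The next kind of energy brings a barrier in enthalpy above the reactant at its lowest located minimum at ωB97M-V/def2-TZVP//B3LYP-D3(BJ)/def2-SVP in the gas phase that comes to 12.2 kcal/mol. Thermal free energy then gives a barrier in free energy (harmonic, 1 atm) above the reactant at its lowest located minimum at ωB97M-V/def2-TZVP//B3LYP-D3(BJ)/def2-SVP in the gas phase that comes to 12.4 kcal/mol. The treatment of low modes gives a barrier in free energy (low modes after Grimme, 1 atm) above the reactant at its lowest located minimum at ωB97M-V/def2-TZVP//B3LYP-D3(BJ)/def2-SVP in the gas phase that comes to 12.5 kcal/mol. The change of standard state brings a barrier in free energy (harmonic, 1 M) above the reactant at its lowest located minimum at ωB97M-V/def2-TZVP//B3LYP-D3(BJ)/def2-SVP in the gas phase that comes to 12.4 kcal/mol and a barrier in free energy (low modes after Grimme, 1 M) above the reactant at its lowest located minimum at ωB97M-V/def2-TZVP//B3LYP-D3(BJ)/def2-SVP in the gas phase that comes to 12.5 kcal/mol. Seen from the functional of the geometries, going from electronic energy to free energy (low modes after Grimme, 1 M) at B3LYP-D3(BJ)/def2-SVP in the gas phase lowers the barrier, counted from the reactant at its lowest located minimum, by 1.1 kcal/mol.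

Turning to the level of theory, with the saddle point and the minima on both sides kept as optimised at B3LYP-D3(BJ)/def2-SVP, the barrier in electronic energy above the reactant at its lowest located minimum in the gas phase comes to 15.5 kcal/mol at B3LYP-D3(BJ)/def2-SVP, 13.6 kcal/mol at M06-2X/6-311+G(d,p), 14.4 kcal/mol at PBE0-D3(BJ)/def2-SVP and 13.6 kcal/mol at ωB97M-V/def2-TZVP. Set against the geometries' own level, in electronic energy in the gas phase, the change from B3LYP-D3(BJ)/def2-SVP to M06-2X/6-311+G(d,p)//B3LYP-D3(BJ)/def2-SVP lowers the barrier, counted from the reactant at its lowest located minimum, by 1.9 kcal/mol. Likewise, in electronic energy in the gas phase, the change from B3LYP-D3(BJ)/def2-SVP to PBE0-D3(BJ)/def2-SVP//B3LYP-D3(BJ)/def2-SVP lowers the barrier, counted from the reactant at its lowest located minimum, by 1.1 kcal/mol.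

Solvent remains: going from the gas phase to a conductor-like polarizable continuum model of acetonitrile at B3LYP-D3(BJ)/def2-SVP, in electronic energy, raises the barrier, counted from the reactant at its lowest located minimum, by 3.0 kcal/mol, and going from the gas phase to the SMD (solvation model based on density) continuum model of acetonitrile at B3LYP-D3(BJ)/def2-SVP, in electronic energy, raises the barrier, counted from the reactant at its lowest located minimum, by 3.3 kcal/mol. For the other solvent, going from the gas phase to a conductor-like polarizable continuum model of toluene at B3LYP-D3(BJ)/def2-SVP, in electronic energy, raises the barrier, counted from the reactant at its lowest located minimum, by 1.6 kcal/mol, and going from the gas phase to the SMD (solvation model based on density) continuum model of toluene at B3LYP-D3(BJ)/def2-SVP, in electronic energy, raises the barrier, counted from the reactant at its lowest located minimum, by 1.5 kcal/mol.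

The step leads to `BOCCc1cccc(F)c1`. It has a reaction energy in electronic energy between the minima at the two ends of the path at ωB97M-V/def2-TZVP//B3LYP-D3(BJ)/def2-SVP in the gas phase that comes to -39.2 kcal/mol. It also has a reaction energy in electronic energy between the minima at the two ends of the path at B3LYP-D3(BJ)/def2-SVP in the gas phase that comes to -38.5 kcal/mol. The calculation adds a reaction energy in electronic energy between the separate, relaxed molecules of the two sides at ωB97M-V/def2-TZVP//B3LYP-D3(BJ)/def2-SVP in the gas phase that comes to -40.3 kcal/mol. The blind forecast of -38.0 kcal/mol for the reaction energy in electronic energy between the separate, relaxed molecules of the two sides at ωB97M-V/def2-TZVP//B3LYP-D3(BJ)/def2-SVP in the gas phase came out 2.3 kcal/mol too high.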